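Look at the two molecules on the board. You have `C/[N+:8]([O-:6])=[CH:7]/c1ccccc1Cl`, with a methyl group on N8, the oxygen O6 on that same nitrogen, and C7 bearing one hydrogen and an ortho-chlorophenyl ring. Beside it you have `c1coc([C:9]#[CH:1])n1`, where C1 bears only a hydrogen and C9 bears an oxazolyl ring.

What can these two do? O6 and C7 each need a carbon of the triple bond, and you can pair them in two ways. One pairing is `C/[N+:8]([O-:6])=[CH:7]/c1ccccc1Cl.c1coc([C:9]#[CH:1])n1>>C[N:8]1[O:6][C:9](c2ncco2)=[CH:1][C@H:7]1c1ccccc1Cl`: C7-C1 forms and O6-C9 forms, which puts the substituted carbon at oxygen. The other pairing is `C/[N+:8]([O-:6])=[CH:7]/c1ccccc1Cl.c1coc([C:9]#[CH:1])n1>>C[N:8]1[O:6][CH:1]=[C:9](c2ncco2)[C@@H:7]1c1ccccc1Cl`: C7-C9 forms and O6-C1 forms, which puts the substituted carbon at carbon. In either case C7-N8 drops to a single bond, C1-C9 drops from a triple to a double bond, and the product holds a five-membered ring.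

Which pairing would you pick from the drawing alone? The forecaster reasoned that the oxygen end of the nitrone would be the more nucleophilic terminus and that C9 could stabilize developing charge through its ring. The forecaster thought that C7 would be the more electrophilic end of the dipole. The forecaster expected that O6 would be drawn to C9 and that C7 would pair with C1. The forecaster argued that bonding C7 to C9 would push the oxazolyl ring against the ortho-chlorophenyl ring. The forecaster reasoned that bonding C7 to C1 would leave that end of the dipole facing only a hydrogen. The forecaster expected that the substituted carbon at oxygen path would have the clearly lower barrier and that the two barriers would stand apart rather than in a near tie.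

Now the energies, and their setting: the setting, unless another is named: electronic energy, ωB97M-V/def2-TZVP//B3LYP-D3(BJ)/def2-SVP, the gas phase, with a barrier measured from the separated molecules. The blind forecast that the substituted carbon at oxygen path would have the lower barrier does not hold: the barrier in electronic energy above the separated molecules at ωB97M-V/def2-TZVP//B3LYP-D3(BJ)/def2-SVP in the gas phase on the substituted carbon at oxygen path, 12.9 kcal/mol, is higher than that on the substituted carbon at carbon path, 10.8 kcal/mol. On the size of the gap, the blind forecast of 2.5 kcal/mol for the gap by which the substituted carbon at oxygen path would lie below the other, both barriers taken in electronic energy above the separated molecules at ωB97M-V/def2-TZVP//B3LYP-D3(BJ)/def2-SVP in the gas phase, came out 4.6 kcal/mol too large. Between the two transition states, the barrier in electronic energy above the separated molecules at ωB97M-V/def2-TZVP//B3LYP-D3(BJ)/def2-SVP in the gas phase of the substituted carbon at oxygen path lies 2.1 kcal/mol above that of the substituted carbon at carbon path. The substituted carbon at carbon path is favoured over the substituted carbon at oxygen path, of the paths computed.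

What do these two transition states look like? On both paths the reacting atoms form a ring of five atoms. By bond order is meant the Wiberg bond order in the IAO basis, by charge the IAO charge, at B3LYP-D3(BJ)/def2-SVP. Take the substituted carbon at oxygen path: C7-C1 has covered 40% of the way to its product bond order at the transition state of the substituted carbon at oxygen path, and O6-C9 has covered 26% of the way to its product bond order. Now the substituted carbon at carbon path: C7-C9 has covered 26% of the way to its product bond order at the transition state of the substituted carbon at carbon path, and O6-C1 has covered 39% of the way to its product bond order. Where do the transition states stand along their paths? The transition state is early in both paths.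

What do the atoms of the nitrone carry at these points? Look at O6: the charge on O6 at the transition state of the substituted carbon at oxygen path, -0.42 e, is more negative than that at the transition state of the substituted carbon at carbon path, -0.39 e. Then look at C7: the charge on C7 at the transition state of the substituted carbon at carbon path, -0.02 e, and that at the transition state of the substituted carbon at oxygen path, -0.03 e, are about the same.

And the products? The reaction energy in electronic energy between the separate, relaxed molecules of the two sides at ωB97M-V/def2-TZVP//B3LYP-D3(BJ)/def2-SVP in the gas phase on the substituted carbon at oxygen path, -50.3 kcal/mol, is higher than that on the substituted carbon at carbon path, -52.4 kcal/mol.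

You can also read the barriers at the level used for the geometries. The barrier in electronic energy above the separated molecules at B3LYP-D3(BJ)/def2-SVP in the gas phase on the substituted carbon at oxygen path, 8.8 kcal/mol, is higher than that on the substituted carbon at carbon path, 6.7 kcal/mol.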